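Student: What has to happen to the bonds in `O=CC[CH2:5][C:7]#[N:3]>>O=CC[CH2:5][N+:3]#[C-:7]`, and how high is the barrier?

Tutor: C5-N3 has to form and C5-C7 has to break, and these two bonds meet at C5. This step is classed by the bonds that change in it: a carbon-nitrogen bond forms and a carbon-carbon bond breaks; the other members are steps that start from one molecule, taken from two public data sets and computed anew, that share this pattern. Of a structure only the changing bonds, and which of them have an atom in common, decide on membership; 10 non-hydrogen atoms is the largest member's size.

Now let us take the drawing slowly. The reactant is an open chain of four carbons, with a cyano group at one end and an aldehyde group at the other. Starting from the cyano end, C7 is the cyano carbon, joined by a triple bond to the terminal nitrogen N3 and by a single bond to C5. C7 bears no hydrogen, and N3 has C7 as its one neighbour and carries no formal charge. C5 is a methylene carbon with two hydrogens. Its other neighbour is a second methylene, which carries the aldehyde carbon with its double bond to oxygen. Three atoms react: C5, C7 and N3, all at the cyano end of the chain. In the product, C5 is bonded to N3, which now carries a positive formal charge, and C7 is the terminal atom, bonded to N3 alone and carrying a negative formal charge: the chain ends in an isocyanide group.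

Gas phase, electronic energies, barriers from the minimum at the reactant end of the path; the geometries come from B3LYP-D3(BJ)/def2-SVP. This step's barrier is 59.8 kcal/mol at M06-2X/def2-TZVP and 58.9 kcal/mol at ωB97M-V/def2-TZVP: it moves by -0.9 kcal/mol. Eight of ten of the 297 steps of its class computed alike show a move between -1.4 kcal/mol and +2.3 kcal/mol, with a median of -0.6 kcal/mol: this step lies inside that span. The class's median move, -0.6 kcal/mol, is smaller than the allowance, so it is the allowance that counts; take the barrier at M06-2X/def2-TZVP of a next step computed alike and add the median of its class; the barrier at ωB97M-V/def2-TZVP should lie within 2.9 kcal/mol of that: it held in eight of ten or more of these steps. Left as it stands, this step's 59.8 kcal/mol at M06-2X/def2-TZVP lies 0.9 kcal/mol from its barrier at ωB97M-V/def2-TZVP; the class's median added gives a sum of 59.2 kcal/mol, 0.3 kcal/mol away: within the allowance. This step is one of the 297 steps counted.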